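For the step `CC(C)[N+:3]([B-:6](Cl)(Cl)[CH2:9][CH:8]=[CH2:1])=[CH2:2]>>CC(C)[N:3]([B:6](Cl)Cl)[CH2:2][CH2:1][CH:8]=[CH2:9]`, how high is the barrier, and how far does the number differ from level to level of theory?

At the saddle point the ring of atoms in which the bonds change holds six atoms, C1, C2, N3, B6, C9 and C8, and its shape there is a boat. The left side of the drawing shows what those atoms start from. N3 carries a formal positive charge, an isopropyl group and a double bond to the methylene carbon C2. B6 carries a formal negative charge, two chlorines and the allyl group, which is attached through C9 and has a double bond between C8 and the terminal C1. N3 and B6 are bonded to each other. On the right side both formal charges are gone. One bond forms, C1-C2, and one breaks, C9-B6. Along with these, C8-C9 rises to a double bond, while C1-C8 and N3-C2 each drop to a single bond. As drawn, from left to right, this step is a transfer of the allyl group from boron to the imine carbon within the adduct of an allylborane with an imine, over a ring of six, giving an aminoborane.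

The saddle point and the minima on both sides were optimised at B3LYP-D3(BJ)/def2-SVP in the gas phase. Two further levels enter as single points on those geometries: B3LYP-D3(BJ)/6-31G(d) and ωB97M-V/def2-TZVP. Two questions are open. How far from the geometry's own level does the barrier lie when the basis set alone is exchanged? And how far when functional and basis set are both exchanged?

Unless something else is named, barriers are counted from the reactant at its lowest located minimum and given in electronic energy, in the gas phase, at B3LYP-D3(BJ)/def2-SVP. Take the exchange of the basis set. With B3LYP-D3(BJ)/def2-SVP as the reference, B3LYP-D3(BJ)/6-31G(d)//B3LYP-D3(BJ)/def2-SVP moves the barrier, counted from the reactant at its lowest located minimum, by no more than 0.2 kcal/mol, in electronic energy in the gas phase: the two values count as about the same. Now take the other functional with its own basis set. With B3LYP-D3(BJ)/def2-SVP as the reference, ωB97M-V/def2-TZVP//B3LYP-D3(BJ)/def2-SVP gives a barrier, counted from the reactant at its lowest located minimum, that is 4.8 kcal/mol higher, in electronic energy in the gas phase.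

How high, then, is the barrier itself at each of these levels? With the saddle point and the minima on both sides kept as optimised at B3LYP-D3(BJ)/def2-SVP, the barrier in electronic energy above the reactant at its lowest located minimum in the gas phase comes to 15.5 kcal/mol at B3LYP-D3(BJ)/def2-SVP, 15.3 kcal/mol at B3LYP-D3(BJ)/6-31G(d) and 20.3 kcal/mol at ωB97M-V/def2-TZVP.

What separates the two ends of the step in energy? The optimised structures of reactant and product carry a reaction energy of -20.8 kcal/mol at B3LYP-D3(BJ)/def2-SVP in the gas phase, in electronic energy, between the reactant and the product, each at its lowest located minimum. The single points with the exchanged basis set yield a reaction energy of -19.9 kcal/mol at B3LYP-D3(BJ)/6-31G(d)//B3LYP-D3(BJ)/def2-SVP in the gas phase, in electronic energy, between the reactant and the product, each at its lowest located minimum. The single points with functional and basis set exchanged yield a reaction energy of -19.4 kcal/mol at ωB97M-V/def2-TZVP//B3LYP-D3(BJ)/def2-SVP in the gas phase, in electronic energy, between the reactant and the product, each at its lowest located minimum.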